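I start at the reactant end, with every bond still as drawn. The molecule is `O=C(O)O/N=N/O`, and with labels it is `O=[C:5](O)[O:9]/[N:3]=N/O`. I read it atom by atom. C5 is the carbon of a carboxyl group: it carries a doubly bonded oxygen, a hydroxyl group and O9. O9 is the bridge. On its other side sits N3. N3 is doubly bonded to a second nitrogen, and that nitrogen carries a hydroxyl group. So the chain runs C5, O9, N3.

Now the product, `O=[C:5](O)/[N+:3](=N\O)[O-:9]`. Here C5 is attached to N3 directly. O9 is still on N3, but it has no link to C5 any more. As drawn, N3 bears a formal positive charge and O9 a formal negative one. The double bond between the two nitrogens is still drawn.

I commit to the list of changes. C5-N3 forms. C5-O9 breaks. The carboxyl group moves from O9 to the neighbouring N3. The three reacting atoms C5, O9 and N3 make a ring of three atoms at the transition state.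

What is open? Where along the path does the transition state lie? How high is it? Do the two bonds change in one go or in separate episodes? How do they stand relative to each other at the top?

I need conventions to go on. For the bonds, bond orders are Wiberg bond orders in the IAO basis. For the energies, energies are given in electronic energy at B3LYP-D3(BJ)/def2-SVP in the gas phase, unless something else is named, and a barrier is counted from the minimum at the reactant end of the path.

I step onto the path. My eyes are on the distance from C5 to N3 and on the link from C5 to O9. In the calculation, at 26% of the stretch of the path in which the bonds change the electronic energy at B3LYP-D3(BJ)/def2-SVP in the gas phase is 21.5 kcal/mol above the minimum at the reactant end of the path, with C5-N3 at 2.04 Å (bond order 0.04), C5-O9 at 1.44 Å (0.83).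

I note that and move on. Next I want the point where the energy peaks, and the same two contacts there. The computed path shows that at 81% of that stretch the energy is 50.4 kcal/mol, with C5-N3 at 1.71 Å (bond order 0.47), C5-O9 at 1.83 Å (0.34).

Is that point the saddle? Yes: the transition state comes at 81% of the stretch of the path in which the bonds change. How is such a position to be classed? Judged by how far the bond changes have come, the transition state is late.

Now the pair of bonds at the top. Which of them has come further there? The answer from the bond orders is that C5-O9 and C5-N3 are about equally far along at the transition state.

And the course of the whole change? I ask whether there is a pause between one event and another. The computed profile says that along the path the bonds change in one stage.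

I also want the marks where each bond crosses its midpoint. For the new bond, C5-N3 is half changed at 74% of the stretch of the path in which the bonds change. For the old one, C5-O9 is half changed at 72% of that stretch.

That leaves the height. The shift of the carboxyl group has a barrier in electronic energy above the minimum at the reactant end of the path at B3LYP-D3(BJ)/def2-SVP in the gas phase that comes to 50.4 kcal/mol. On the same geometries a second functional yields a barrier in electronic energy above the minimum at the reactant end of the path at ωB97M-V/def2-TZVP//B3LYP-D3(BJ)/def2-SVP in the gas phase that comes to 52.7 kcal/mol.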